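In the reaction `CO[C:4](C)=[C:5]=O.CC(F)=[C:3]=[O:8]>>CO[C@:4]1(C)[C:5](=O)[O:8]/[C:3]1=C(\C)F`, the new bond C4-C3 forms and the new bond C5-O8 forms, C4-C5 drops to a single bond, and C3-O8 drops to a single bond. The step drawn here, read from left to right, is a [2+2] cycloaddition of two ketenes to a 4-alkylidene beta-lactone (the diketene type). Take the atoms one at a time. C4 carries a methoxy group and a methyl group and stays bonded to C5. C5 keeps its own oxygen as a carbonyl group. C3 keeps its double bond to the carbon that bears a methyl group and a fluorine. O8 now links C3 to C5. In the drawn product, C4, C5, O8 and C3 make up a four-membered ring.

What has to be known before a barrier can be trusted as a number? To begin with, where the structures came from. The saddle point and the minima on both sides were optimised at B3LYP-D3(BJ)/def2-SVP, and every other level taken up here is a single point on those geometries. Three questions are then open. How high is the barrier at the level that produced the structures? How far does that number differ at the other levels? And what becomes of the reaction energy from one level to the next?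

One convention comes before any energy: the level is B3LYP-D3(BJ)/def2-SVP in the gas phase and the energies are given in electronic energy, unless something else is named; a barrier is counted from the separated molecules. The saddle point stands at a barrier in electronic energy above the separated molecules at B3LYP-D3(BJ)/def2-SVP in the gas phase that comes to 2.5 kcal/mol. A barrier says nothing about the two ends of the step, so those need a number of their own. Between the two ends stands a reaction energy in electronic energy between the separate, relaxed molecules of the two sides at B3LYP-D3(BJ)/def2-SVP in the gas phase that comes to -52.7 kcal/mol.

What does the dispersion term do to that barrier? At B3LYP-D3(BJ)/def2-SVP, in electronic energy, the D3(BJ) dispersion term lowers the barrier, counted from the separated molecules, by 6.6 kcal/mol. A sceptic wants to see the level that lacks the term next. The saddle point there carries a barrier in electronic energy above the separated molecules at B3LYP/def2-SVP//B3LYP-D3(BJ)/def2-SVP in the gas phase that comes to 9.1 kcal/mol. For the two ends, the step has a reaction energy in electronic energy between the separate, relaxed molecules of the two sides at B3LYP/def2-SVP//B3LYP-D3(BJ)/def2-SVP in the gas phase that comes to -47.4 kcal/mol.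

How high is the saddle point at M06-2X/6-311+G(d,p)? This single point yields a barrier in electronic energy above the separated molecules at M06-2X/6-311+G(d,p)//B3LYP-D3(BJ)/def2-SVP in the gas phase that comes to 5.8 kcal/mol. Set against B3LYP-D3(BJ)/def2-SVP, M06-2X/6-311+G(d,p)//B3LYP-D3(BJ)/def2-SVP raises the barrier, counted from the separated molecules, by 3.2 kcal/mol, both in electronic energy in the gas phase. Its figure for the two ends of the step is a reaction energy in electronic energy between the separate, relaxed molecules of the two sides at M06-2X/6-311+G(d,p)//B3LYP-D3(BJ)/def2-SVP in the gas phase that comes to -52.5 kcal/mol.

One level remains, and again the structures stay as they were optimised. What does it give for the two ends? Here the step carries a reaction energy in electronic energy between the separate, relaxed molecules of the two sides at PBE0-D3(BJ)/def2-SVP//B3LYP-D3(BJ)/def2-SVP in the gas phase that comes to -60.9 kcal/mol. Two barriers belong to this level, one from each starting point. The saddle point has a barrier in electronic energy above the separated molecules at PBE0-D3(BJ)/def2-SVP//B3LYP-D3(BJ)/def2-SVP in the gas phase that comes to 1.5 kcal/mol. The same saddle point also has a barrier in electronic energy above the complex of the two partners at PBE0-D3(BJ)/def2-SVP//B3LYP-D3(BJ)/def2-SVP in the gas phase that comes to 7.9 kcal/mol. One caution: in a basis of this size each partner borrows the other's basis functions once the two are close, which lowers the complex and the transition state by a few kcal/mol against the separated molecules (basis-set superposition).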